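On the left of `c1coc(-[c:2]2[c:1]([O:11][CH2:4][CH:5]=[CH2:13])[cH:10][cH:8][cH:7][cH:12]2)c1>>c1coc([C@@:2]2([CH2:13][CH:5]=[CH2:4])[C:1](=[O:11])[CH:10]=[CH:8][CH:7]=[CH:12]2)c1` stands a benzene ring with two neighbouring substituents. C1 bears O11, and O11 carries an allyl chain of C4, C5 and C13, with C4 as the methylene end on oxygen and C13 as the terminal methylene end. The next ring atom, C2, bears a furan ring, attached through the carbon beside the furan oxygen. On the right, C2 has four carbon neighbours: it holds both the furan ring and the allyl chain, which is now attached through C13. C1 is a ketone carbon, and the six-membered ring carries the double bonds C10-C8 and C7-C12.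

One bond forms, C2-C13, and one breaks, O11-C4. C1-O11 rises to a double bond, C4-C5 rises to a double bond, and C5-C13 drops to a single bond. The step drawn here, read from left to right, is a Claisen-type [3,3]-sigmatropic rearrangement of an allyl vinyl or allyl aryl ether, sulfide or amine.

The saddle point and the minima on both sides were optimised at B3LYP-D3(BJ)/def2-SVP, and each other level is a single point on those structures. At the saddle point, six of the labelled atoms form a ring with a boat shape, and a bond that changes lies outside it. How high is the barrier at the level of the geometry? What do the single points give for this same saddle point? By how much does each of their barriers differ from the barrier at the geometry's own level?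

Here the level is B3LYP-D3(BJ)/def2-SVP in the gas phase, energies are told in electronic energy and a barrier is measured from the reactant at its lowest located minimum, save where something else is named. The optimised structures give a 35.6 kcal/mol barrier above the reactant at its lowest located minimum, in electronic energy at B3LYP-D3(BJ)/def2-SVP in the gas phase. One single point gives a 40.8 kcal/mol barrier above the reactant at its lowest located minimum, in electronic energy at ωB97X-D/6-311+G(d,p)//B3LYP-D3(BJ)/def2-SVP in the gas phase. The remaining single point gives a 42.8 kcal/mol barrier above the reactant at its lowest located minimum, in electronic energy at ωB97X-D/def2-TZVP//B3LYP-D3(BJ)/def2-SVP in the gas phase.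

Now the reaction energies, which join the ether to the ketone. The optimised minima give a 17.3 kcal/mol reaction energy between the reactant and the product, each at its lowest located minimum, in electronic energy at B3LYP-D3(BJ)/def2-SVP in the gas phase. One single point gives an 11.9 kcal/mol reaction energy between the reactant and the product, each at its lowest located minimum, in electronic energy at ωB97X-D/6-311+G(d,p)//B3LYP-D3(BJ)/def2-SVP in the gas phase. The other gives a 14.1 kcal/mol reaction energy between the reactant and the product, each at its lowest located minimum, in electronic energy at ωB97X-D/def2-TZVP//B3LYP-D3(BJ)/def2-SVP in the gas phase.

The differences in the barrier come next, taken in the same sequence of levels. From B3LYP-D3(BJ)/def2-SVP to ωB97X-D/6-311+G(d,p)//B3LYP-D3(BJ)/def2-SVP the barrier, counted from the reactant at its lowest located minimum, rises by 5.2 kcal/mol; both barriers are in electronic energy in the gas phase. From B3LYP-D3(BJ)/def2-SVP to ωB97X-D/def2-TZVP//B3LYP-D3(BJ)/def2-SVP the barrier, counted from the reactant at its lowest located minimum, rises by 7.2 kcal/mol; both barriers are in electronic energy in the gas phase.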